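`O=[C:8]=[CH:1]Br.COC[CH:5]=[O:4]`

Two bonds have to be made here, and two double bonds give way: C1-C5 forms, C8-O4 forms, C1-C8 drops to a single bond, and C5-O4 drops to a single bond. Written with these labels, the reaction is `O=[C:8]=[CH:1]Br.COC[CH:5]=[O:4]>>COC[C@H:5]1[C@H:1](Br)[C:8](=O)[O:4]1`. One reactant is bromoketene, `O=[C:8]=[CH:1]Br`. Its middle carbon, C8, carries a doubly bonded oxygen on one side and is doubly bonded to C1 on the other. C1 is the end carbon of this cumulated chain and bears a bromine atom and one hydrogen. The other reactant is methoxyacetaldehyde, `COC[CH:5]=[O:4]`. Its aldehyde carbon, C5, is doubly bonded to the carbonyl oxygen O4 and bears one hydrogen and a methoxymethyl group: a methylene carbon attached to C5 and linked through an ether oxygen to a methyl group. The bromine and the methoxymethyl group thus stand on the two carbons that become neighbours in the product. The product is a beta-lactone, `COC[C@@H]1OC(=O)[C@H]1Br`: a four-membered ring of three carbons and one oxygen. With labels it is `COC[C@H:5]1[C@H:1](Br)[C:8](=O)[O:4]1`, and in ring order the atoms run O4, C8, C1, C5. C8 is now the lactone carbonyl carbon and keeps its original oxygen as the carbonyl oxygen outside the ring. O4, once the aldehyde oxygen, is the ring oxygen of the ester. C1 is the ring carbon next to the carbonyl and still carries the bromine and its hydrogen. C5 is the ring carbon attached to O4 and still carries the methoxymethyl group and its hydrogen, and the ether side chain is unchanged. In the drawn product, C1 and C5 are both stereocentres, each with its configuration specified. A card of this reaction's class is counted over 30 reactions that we have computed ourselves, each with a path that joins its two ends; each is, as drawn, a [2+2] cycloaddition of a ketene with a carbonyl compound to a beta-lactone; all of them pair a monosubstituted ketene with an aliphatic aldehyde, come from parent structures in which the group on the ketene's end carbon and the group on the aldehyde's carbonyl carbon are varied, and have 7 to 9 non-hydrogen atoms in all. Energies are electronic energies at ωB97M-V/def2-TZVP//B3LYP-D3(BJ)/def2-SVP in the gas phase; a barrier counts from the separated molecules. The card's barriers have a median of 18.2 kcal/mol; eight of ten lie between 11.7 kcal/mol and 23.1 kcal/mol. Tried on its own members, each left out in turn, the median of the others misses the calculated barrier by 3.0 kcal/mol on the mean; 50% of these estimates lie within two kcal/mol. The card's estimate for this reaction, made without it, comes to 18.3 kcal/mol. Its calculated barrier is 17.1 kcal/mol. Against the card's middle eight tenths this barrier lies inside the span. The estimate is 1.2 kcal/mol too high; this miss is smaller than the card's mean error, 3.0 kcal/mol. At the saddle point, for C1-C5 the card's middle eight tenths run from 2.32 Å to 2.46 Å, the card's estimate is 2.40 Å, the calculated length 2.34 Å; for C8-O4 the card's middle eight tenths run from 1.59 Å to 1.80 Å, the card's estimate is 1.73 Å, the calculated length 1.76 Å. By how far its bonds have changed, this is an early transition state.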